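One drawing opens this case: `C[C@H](ONC(=O)C[C@H](N)C[C@@H](O)CN)[C@](OCC(F)(F)F)([O-:1])[NH+:9]1CCCC1.c1cc[nH:6][c:4](=[O:8])c1>>C[C@H](ONC(=O)C[C@H](N)C[C@@H](O)CN)[C@](OCC(F)(F)F)([OH:1])[N:9]1CCCC1.c1cc[n:6][c:4]([OH:8])c1`. The forecaster thought first of the pyridone as a shuttle with two working sites.

The drawing can be read directly. The substrate holds O1 and N9 on one carbon, and a trifluoroethoxy group stands on that carbon too. O1 carries the negative charge. N9, the nitrogen of the pyrrolidine ring, carries H9 and the positive charge. In the pyridone, H6 sits on N6 and O8 is double-bonded to C4. On the product side O1 bears the former H6, N9 is neutral, and the former H9 sits on O8. So O1-H6 and H9-O8 form, while N9-H9 and N6-H6 break. The drawing shows a proton relay via 2-pyridone that turns a zwitterionic tetrahedral adduct into the neutral one.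

The forecaster reasoned that the charge separation in the substrate would be poorly stabilised. That should give the step a strong driving force, and that force should flatten the barrier. The forecaster pictured one concerted, highly asynchronous event. The electronic cost was expected to come mainly from compressing the cyclic array of contacts and from moving the first proton. The free energy correction should then lower the figure further, with the loss of a high-frequency stretch.

For the geometry, the forecaster argued that the alkoxide oxygen O1 would be the strongest base present. H6 should then sit near the middle of the gap between N6 and O1. A slight lean towards oxygen was also expected. The forecaster reasoned that the stronger base would pull the proton and that oxygen would hold it at an intrinsically shorter distance.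

Behind the energies and geometries stands OrbMol v2, a neural network potential. In what comes now, barriers start from the starting minimum, in gas-phase free energy (298 K and 1 atm, low modes after Grimme), where nothing else is named; in that minimum the molecules lie together as one complex.

How high is the step? The calculation gives a barrier that comes to 3.1 kcal/mol. The blind forecast of 3.0 kcal/mol for the barrier was 0.1 kcal/mol too low. Next comes a reaction energy of -1.3 kcal/mol from start to end of the path, where the products lie together as one complex. At this level, and from complex to complex, the driving force is weaker than the forecaster expected. The path began from one initial conformer.

The geometry is the other question. The Wiberg bond orders were computed with GFN2-xTB. The reactant frames it from one side, with N9-H9 at 1.05 Å in the path's first minimum and N6-H6 at 1.04 Å at the reactant end of the path. The product side shows an O1-H6 separation of 1.00 Å at the product end and H9-O8 at 1.00 Å at the product end of the path. Between these two pictures stands the saddle point. For H9 it has N9-H9 measuring 1.21 Å in the transition state and H9-O8 at 1.30 Å in the transition structure. The same proton appears in the bond orders with an N9-H9 bond order of 0.52 and an H9-O8 bond order of 0.36. Within the pyridone, this structure has an O8-C4 bond order of 1.33. For H6 the bond orders show an O1-H6 bond order of 0.43 and an N6-H6 bond order of 0.43.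

Now the distances around H6. The transition state has O1-H6 of length 1.20 Å in the transition state. The guess of 1.20 Å for O1-H6 came out right to the printed digit. Across the two bonds that form, O1-H6 in the transition structure, 1.20 Å, is shorter than H9-O8, 1.30 Å. By these lengths and by the bond orders, the step is less asynchronous than the forecaster pictured. Then the bond at N6. The computed structure has an N6-H6 distance of 1.29 Å at the saddle. The guess of 1.28 Å for N6-H6 turned out 0.01 Å too short. The potential was trained to match ωB97M-V/def2-TZVPD. A fit to DFT on similar steps lowered the energy of the saddle point by three tenths of a kcal/mol.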